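How does the step `COc1cccc([C:10]2=[C:4](F)[C:2](=[O:1])[C:7](=[O:5])[O:9]2)c1>>COc1cccc([C:10]([C:4](F)=[C:2]=[O:1])=[O:9])c1.[C-:7]#[O+:5]` run, bond by bond, and how high is its barrier?

The ring has five atoms: C10, C4, C2, C7 and O9. C7 carries the carbonyl oxygen O5 and is bonded to the ring oxygen O9 and to C2. C2 carries the carbonyl oxygen O1, so two carbonyl carbons are neighbours. C4 carries the fluorine, and C10 carries the methoxyphenyl group; a ring double bond joins C4 and C10. Two bonds break, O9-C7 and C7-C2, and C7 leaves with O5 as carbon monoxide. O9-C10 rises to a double bond, C2-C4 rises to a double bond, C7-O5 rises to a triple bond, and C4-C10 drops to a single bond. The step drawn here, read from left to right, is a loss of carbon monoxide from a furan-2,3-dione to an alpha-oxoketene.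

The forecaster reasoned that C7-C2 would be the weak link between the two carbonyl carbons. It argued that lengthening this bond would begin to build the ketene at C2. The lactone bond O9-C7 should be the stronger of the two. The forecaster expected C7-C2 to stretch first and O9-C7 to follow. The forecaster assumed that O9 would push its lone pair into C10 on letting go of C7. The path should then run in one stage through a single transition state. The transition state should lie midway between reactant and products. The forecaster judged the height of the barrier from the release of a stable small molecule.

For the path, unless something else is named, barriers are counted from the minimum at the reactant end of the path and given in electronic energy, in the gas phase, at B3LYP-D3(BJ)/def2-SVP. In what follows, the charges are IAO charges and the bond orders are of Wiberg's kind, in the IAO basis.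

The bonds to watch are O9-C7 and C7-C2. 1% of the way along the stretch of the path in which the bonds change, the electronic energy at B3LYP-D3(BJ)/def2-SVP in the gas phase lies 7.3 kcal/mol above the minimum at the reactant end of the path; O9-C7 measures 1.47 Å (bond order 0.88), C7-C2 measures 1.61 Å (0.84).

Where does the transition state lie? The transition state comes at 62% of the stretch of the path in which the bonds change. The blind forecast that the transition state would be central does not hold: early or late is judged here by the bond orders: on average the two breaking bonds have come 79% of their way at the transition state (early under 40%, late over 60%), which makes it late; the place on the way, in per cent of the stretch, is a second measure.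

Now the height of this saddle point. The climb comes out as a 33.8 kcal/mol barrier in electronic energy above the minimum at the reactant end of the path at ωB97M-V/def2-TZVP//B3LYP-D3(BJ)/def2-SVP in the gas phase, beside a 36.4 kcal/mol barrier in electronic energy above the minimum at the reactant end of the path at B3LYP-D3(BJ)/def2-SVP in the gas phase. The blind forecast of 28.0 kcal/mol for the barrier in electronic energy above the minimum at the reactant end of the path at B3LYP-D3(BJ)/def2-SVP in the gas phase proved 8.4 kcal/mol too low.

Do the two bonds change together or one after the other? The blind forecast that C7-C2 would change before O9-C7 along the path does not hold: along the path O9-C7 changes before C7-C2. In figures, O9-C7 reaches half of its change at 25% of the stretch of the path in which the bonds change, and C7-C2 reaches half of its change at 44% of that stretch.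

And the shape of the path? The blind forecast that the path would run in one stage holds: along the path the bonds change in one stage.

Look again at O9-C7 and C7-C2. 98% of the way along the stretch of the path in which the bonds change, the electronic energy at B3LYP-D3(BJ)/def2-SVP in the gas phase lies 34.2 kcal/mol above the minimum at the reactant end of the path; O9-C7 measures 2.51 Å (bond order 0.07), C7-C2 measures 2.71 Å (0.05). At 98% of that stretch the path is not yet at its end: the energy there lies 5.8 kcal/mol above the minimum at the product end of the path. The step has a reaction energy that comes to 28.4 kcal/mol in electronic energy between the minima at the two ends of the path at B3LYP-D3(BJ)/def2-SVP in the gas phase.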